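In `Cl/[CH:6]=[CH:4]/[CH:1]=[CH2:7].Fc1cc(F)cc(C[CH:9]=[O:8])c1>>Fc1cc(F)cc(C[C@H:9]2[C@@H:6](Cl)[CH:4]=[CH:1][CH2:7][O:8]2)c1`, the chlorine atom sits on C6, at one end of a chain of four carbons with alternating double and single bonds, and the other end of that chain, C7, is a methylene end. The inner carbons C4 and C1 carry hydrogen alone. On the other partner, C9 is the aldehyde carbon, doubly bonded to O8, and it bears a methylene link to a benzene ring with two fluorine atoms.

As drawn, from left to right, this step is a hetero-Diels-Alder reaction of a diene with a heterodienophile.

The product shows what must change. C6-C9 forms and C7-O8 forms, so a six-membered ring closes that holds O8, C9, C6, C4, C1 and C7. C4-C1 rises to a double bond, while C6-C4, C1-C7 and C9-O8 each drop to a single bond. The chlorine atom stays on C6, and C9 keeps its side chain.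

At the saddle point the reacting atoms form a ring of six atoms, and the transition state is endo. This saddle point and the minima on both sides were optimised at B3LYP-D3(BJ)/def2-SVP, and every other level is a single point on those same structures. How high is the barrier at the geometry's own level, how much energy does the step release, and what do the other levels give?

Here the level is B3LYP-D3(BJ)/def2-SVP in the gas phase, energies are told in electronic energy and a barrier is measured from the separated molecules, save where something else is named. For this step the calculation gives a barrier of 15.8 kcal/mol above the separated molecules, in electronic energy at B3LYP-D3(BJ)/def2-SVP in the gas phase. Between the two sides stands a -29.6 kcal/mol reaction energy between the separate, relaxed molecules of the two sides, in electronic energy at B3LYP-D3(BJ)/def2-SVP in the gas phase.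

Single points come next. The first two keep the name of the geometry's functional, and each has another basis set. The first of them yields a barrier of 28.6 kcal/mol above the separated molecules, in electronic energy at B3LYP/6-31G(d)//B3LYP-D3(BJ)/def2-SVP in the gas phase. In electronic energy in the gas phase, the change from B3LYP-D3(BJ)/def2-SVP to B3LYP/6-31G(d)//B3LYP-D3(BJ)/def2-SVP raises the barrier, counted from the separated molecules, by 12.8 kcal/mol. Its reaction energy comes out as a -20.5 kcal/mol reaction energy between the separate, relaxed molecules of the two sides, in electronic energy at B3LYP/6-31G(d)//B3LYP-D3(BJ)/def2-SVP in the gas phase.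

The second basis set in this line brings a barrier of 20.9 kcal/mol above the separated molecules, in electronic energy at B3LYP-D3(BJ)/def2-TZVP//B3LYP-D3(BJ)/def2-SVP in the gas phase. In this case, in electronic energy in the gas phase, the change from B3LYP-D3(BJ)/def2-SVP to B3LYP-D3(BJ)/def2-TZVP//B3LYP-D3(BJ)/def2-SVP raises the barrier, counted from the separated molecules, by 5.1 kcal/mol. For the step as a whole, the same single point returns a -22.3 kcal/mol reaction energy between the separate, relaxed molecules of the two sides, in electronic energy at B3LYP-D3(BJ)/def2-TZVP//B3LYP-D3(BJ)/def2-SVP in the gas phase.

What does a different functional on that same basis set give? Its single point returns a barrier of 18.7 kcal/mol above the separated molecules, in electronic energy at PBE0-D3(BJ)/def2-TZVP//B3LYP-D3(BJ)/def2-SVP in the gas phase. In electronic energy in the gas phase, the change from B3LYP-D3(BJ)/def2-SVP to PBE0-D3(BJ)/def2-TZVP//B3LYP-D3(BJ)/def2-SVP raises the barrier, counted from the separated molecules, by 2.9 kcal/mol. The two sides of the step then stand apart by a -31.5 kcal/mol reaction energy between the separate, relaxed molecules of the two sides, in electronic energy at PBE0-D3(BJ)/def2-TZVP//B3LYP-D3(BJ)/def2-SVP in the gas phase.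

One more name remains in the series, again on that basis set. There the saddle point carries a barrier of 22.9 kcal/mol above the separated molecules, in electronic energy at ωB97M-V/def2-TZVP//B3LYP-D3(BJ)/def2-SVP in the gas phase. The step as a whole comes to a -29.8 kcal/mol reaction energy between the separate, relaxed molecules of the two sides, in electronic energy at ωB97M-V/def2-TZVP//B3LYP-D3(BJ)/def2-SVP in the gas phase. In electronic energy in the gas phase, the change from B3LYP-D3(BJ)/def2-SVP to ωB97M-V/def2-TZVP//B3LYP-D3(BJ)/def2-SVP raises the barrier, counted from the separated molecules, by 7.1 kcal/mol.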